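`[CH2:6]=[S+:1][O-:4].CC(C)C(=O)[CH:9]=[CH2:3]>>CC(C)C(=O)[C@H:9]1[O:4][S:1][CH2:6][CH2:3]1`

`[CH2:6]=[S+:1][O-:4].CC(C)(C)C(=O)[CH:9]=[CH2:3]>>CC(C)(C)C(=O)[C@@H:9]1[O:4][S:1][CH2:6][CH2:3]1`

The two reactions shown share their class: either one, taken from left to right as drawn, is a 1,3-dipolar cycloaddition of a sulfine (a thiocarbonyl oxide) to an alkene.

One change between the two: the isopropyl member has an isopropyl group on the carbonyl carbon of its alkene, and the tert-butyl member has a tert-butyl group there. Everything else in the drawings is shared, apart from the configuration drawn at C9 in the products (which is arbitrary, as each reaction gives a racemate), so I'll go through both at once.

Left-hand side: two separate molecules. One is the sulfine, with methylene carbon C6 double-bonded to S1, and S1 bonded to O4; S1 has a formal plus charge, O4 a formal minus charge. The other is the alkene, with its terminal carbon C3 double-bonded to C9, and C9 bonded to the carbonyl carbon.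

Right-hand side: one molecule with a ring of five atoms, running C9, O4, S1, C6, C3 and back to C9, and no formal charges. New bonds: C6-C3 and O4-C9. Gone: both double bonds. C6-S1 drops to a single bond, and C3-C9 drops to a single bond.

Where the changed group sits: on the left, on the carbonyl carbon attached to alkene carbon C9, so one atom away from C9. On the right, on that same carbonyl carbon, now attached to ring carbon C9, again one atom away from C9.

The same structures, those optimised in the gas phase, are used in both media; lower means further towards the negative; at 1.0 kcal/mol or less apart, two reaction energies are too close to call; a reaction energy is, for both members, the difference between the separate, relaxed molecules of the two sides, left-hand side subtracted from right-hand side; the four reaction energies are electronic energies, computed at B3LYP-D3(BJ)/def2-SVP.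

In the gas phase, -47.1 kcal/mol is computed as the reaction energy of the isopropyl member, -46.1 kcal/mol as that of the tert-butyl member; neither is named as the lower, since 1.0 kcal/mol is too close to call.

The reaction energies in a conductor-like polarizable continuum model of acetonitrile are -43.1 kcal/mol (the isopropyl member) and -41.9 kcal/mol (the tert-butyl member), so that the isopropyl member lies 1.2 kcal/mol lower.

Subtracting the isopropyl member's reaction energy from the tert-butyl member's gives the energy of a formal exchange: the tert-butyl member's reaction forwards, the isopropyl member's backwards.

The isopropyl member's reaction energy shifts by +4.0 kcal/mol between the gas phase and the conductor-like model of acetonitrile; the tert-butyl member's shifts by +4.2 kcal/mol; that takes the difference from +1.0 kcal/mol to +1.2 kcal/mol: a change of 0.2 kcal/mol.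

In this class, where 480 pairs of 376 reactions are counted, one reaction energy shifts by 3.4 kcal/mol and a pair's difference by 0.6 kcal/mol (median sizes); in eight pairs out of ten the difference changes by 1.1 kcal/mol at most; for the 374 pairs that can be ranked in the gas phase, the ranking in the conductor-like model of acetonitrile is the same in 338, reversed in none and too close to call in 36; this pair is one of the pairs counted for the class.

If a pair is a new one of this class, the difference in the gas phase serves as the estimate in the conductor-like model of acetonitrile, to within 1.1 kcal/mol eight times out of ten; of the 374 ranked pairs the ranking survives in 338; single reaction energies are shifted at least twice as much, 3.4 kcal/mol against 0.6 kcal/mol in the median; agreement between the two settings is counted; the accuracy of the continuum model is a separate matter.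

Carried over unchanged, this pair's difference would be off by 0.2 kcal/mol, within the 1.1 kcal/mol allowed; the call is too close in the gas phase; in the conductor-like model of acetonitrile the lower reaction energy belongs to the isopropyl member.

How often such an estimate holds was counted on some computed cases of the class; for further cases it may hold less often.

Oxidised sulfur needs a larger basis than def2-SVP. On the same geometries the more reliable ωB97M-V/def2-TZVP gives gas-phase reaction energies of -37.4 kcal/mol for the isopropyl member and -35.9 kcal/mol for the tert-butyl member.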